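Across `CCC(=O)c1cc[n:8][c:5]([N:9]=[N+:4]=[N-:6])c1>>CCC(=O)c1cc[n:8]2[c:5](c1)[n:9][n:4][n:6]2` one bond has to be made, N8-N6, and no bond has to be broken outright. C5-N9 gains double-bond character, while N4-N6 stays in place with a change of order. N8 is the nitrogen of the six-membered ring, and N6 is the end of the chain N9, N4, N6 carried on C5, so the new bond closes a ring of five atoms. The propanoyl group on the ring has no bond among those that change. The step drawn here, read from left to right, is an azide-tetrazole ring closure.

The saddle point and the minima on both sides were optimised at B3LYP-D3(BJ)/def2-SVP; every other level here is a single point on those geometries. How high is the saddle point above the open form? How far does that height differ from one level to another? Which sign does the reaction energy take at each? The discussion covers this one saddle point and these levels, and it ranks none of them.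

Barriers are counted from the reactant at its lowest located minimum; unless something else is named they are given in electronic energy, in the gas phase, at B3LYP-D3(BJ)/def2-SVP. The shifts come before the barriers themselves, and the levels are taken by their names: the suffix of the functional, then the basis set, then the functional itself. With the suffix gone from the name, set against B3LYP-D3(BJ)/def2-SVP, B3LYP/def2-SVP//B3LYP-D3(BJ)/def2-SVP moves the barrier, counted from the reactant at its lowest located minimum, by 0.6 kcal/mol, which counts as about the same, both in electronic energy in the gas phase. Another basis set on these geometries brings the next case: set against B3LYP-D3(BJ)/def2-SVP, B3LYP-D3(BJ)/6-31G(d)//B3LYP-D3(BJ)/def2-SVP lowers the barrier, counted from the reactant at its lowest located minimum, by 2.7 kcal/mol, both in electronic energy in the gas phase. Within the family of the geometry's own basis set, set against B3LYP-D3(BJ)/def2-SVP, B3LYP-D3(BJ)/def2-TZVP//B3LYP-D3(BJ)/def2-SVP moves the barrier, counted from the reactant at its lowest located minimum, by 0.1 kcal/mol, which counts as about the same, both in electronic energy in the gas phase. Two functionals remain. For the first of them, set against B3LYP-D3(BJ)/def2-SVP, PBE0-D3(BJ)/def2-SVP//B3LYP-D3(BJ)/def2-SVP moves the barrier, counted from the reactant at its lowest located minimum, by 0.2 kcal/mol, which counts as about the same, both in electronic energy in the gas phase. For the second, set against B3LYP-D3(BJ)/def2-SVP, ωB97X-D/def2-SVP//B3LYP-D3(BJ)/def2-SVP raises the barrier, counted from the reactant at its lowest located minimum, by 1.4 kcal/mol, both in electronic energy in the gas phase.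

Now the barriers themselves, in that order of levels. For `CCC(=O)c1ccnc(N=[N+]=[N-])c1` on its way to `CCC(=O)c1ccn2nnnc2c1`, the barrier in electronic energy above the reactant at its lowest located minimum in the gas phase, always with the saddle point and the minima on both sides as optimised at B3LYP-D3(BJ)/def2-SVP, comes to 20.6 kcal/mol at B3LYP-D3(BJ)/def2-SVP, 21.2 kcal/mol at B3LYP/def2-SVP, 17.9 kcal/mol at B3LYP-D3(BJ)/6-31G(d), 20.5 kcal/mol at B3LYP-D3(BJ)/def2-TZVP, 20.8 kcal/mol at PBE0-D3(BJ)/def2-SVP and 22.0 kcal/mol at ωB97X-D/def2-SVP.

Now the reaction energies, with the levels taken in the same order. The step from the open form to the closed ring carries a 0.4 kcal/mol reaction energy in electronic energy between the separate, relaxed molecules of the two sides at B3LYP-D3(BJ)/def2-SVP in the gas phase. With the suffix gone, the calculation has a 1.1 kcal/mol reaction energy in electronic energy between the separate, relaxed molecules of the two sides at B3LYP/def2-SVP//B3LYP-D3(BJ)/def2-SVP in the gas phase. The two other basis sets come next, the one with a -2.9 kcal/mol reaction energy in electronic energy between the separate, relaxed molecules of the two sides at B3LYP-D3(BJ)/6-31G(d)//B3LYP-D3(BJ)/def2-SVP in the gas phase. The one from the geometry's own family stands at a 0.4 kcal/mol reaction energy in electronic energy between the separate, relaxed molecules of the two sides at B3LYP-D3(BJ)/def2-TZVP//B3LYP-D3(BJ)/def2-SVP in the gas phase. Of the two remaining functionals, the step shows a -4.0 kcal/mol reaction energy in electronic energy between the separate, relaxed molecules of the two sides at PBE0-D3(BJ)/def2-SVP//B3LYP-D3(BJ)/def2-SVP in the gas phase. The last entry in the series is a -3.5 kcal/mol reaction energy in electronic energy between the separate, relaxed molecules of the two sides at ωB97X-D/def2-SVP//B3LYP-D3(BJ)/def2-SVP in the gas phase. Outside that comparison, ωB97M-V/def2-TZVP gives this step a reaction energy of -5.1 kcal/mol on the same geometries. In electronic energy the step is therefore downhill, not uphill.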